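How high is the barrier on the way from a cobalt hydride to a cobalt alkyl? The answer starts from the drawing of the step: `[CoH:4]<-1(<-[C-]#[O+])(<-[C-]#[O+])(<-[P:2](c2ccccc2)(c2ccccc2)c2ccccc2)<-[CH:3](=[CH2:5]1)CN1C(=O)CS/C1=N\N=C\c1ccco1>>[Co:4](<-[P:2](c1ccccc1)(c1ccccc1)c1ccccc1)(<-[C-]#[O+])(<-[C-]#[O+])[CH2:5][CH2:3]CN1/C(=N/N=C/c2occc2)SCC1=O`. What happens here is a hydride shift from cobalt to the inner carbon of a bound alkene. C3-H4 forms, and Co4-H4 and Co4-C3 pass into an agostic contact. The drawing omits it, but at the end H4 and C3 are still held by Co4, an agostic contact. In the starting complex Co4 carries triphenylphosphine and two carbon monoxide ligands. Beside these ligands, Co4 holds H4 and the alkene carbons C3 and C5. At the start P2 stands opposite H4 on Co4. The alkene starts turned across the bond from Co4 to H4 and must line up on the way. C3 carries a methylene group bonded to the nitrogen of a thiazolidinone ring. In that ring, the carbon between sulfur and nitrogen has a double bond to an outer nitrogen, which is bonded to a further nitrogen, and this one has a double bond to a methine carbon on a furan ring. In the final form, C5 is a methylene group bonded to Co4, while C3 carries the former H4, C5 and the methylene group on the ring nitrogen. OrbMol v2 (a neural network potential) supplied both geometries and energies; OrbMol v2 imitates ωB97M-V/def2-TZVPD, and a small network trained at that level on similar steps corrected geometries and energies alike. All three points were computed with paired spins, as a singlet. One arrangement of the ligands was computed.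

The forecaster saw the structures, the type of step, the method and a remark on the start, but no number. The forecaster read the metal as a crowded, saturated hydride and judged that turning the alkene would cost energy, as the metal's donation into the alkene favoured the starting alignment and, it mistakenly thought, the turn pushed the substituted carbon toward the phosphine, when in fact that carbon turns toward H4, away from the phosphine. It reasoned that donation from the phosphine left the hydride fairly electron-rich and mobile, and that hydrogen shifts on cobalt usually run easily, so it looked for a modest barrier, raised a little by the turn and by the substituent on C3. The product struck it as a formally unsaturated alkyl, yet one in which a new carbon-hydrogen bond and a metal-carbon bond replaced the hydride and the alkene hold. A weak agostic contact, or some contact from the remote ring, was taken to recover part of the cost, and the step was called almost thermoneutral, slightly uphill. Such a step pointed the forecaster to a fairly central saddle point, with H4 still near cobalt, the metal-hydrogen bond only a little stretched and the forming carbon-hydrogen distance still long.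

Values are gas-phase electronic energy, counted from the starting form. The hydrogen crosses a 5.7 kcal/mol barrier. A single starting conformer underlies the barrier. For the barrier the guess was 13.0 kcal/mol, 7.3 kcal/mol too high. How does the end of the step compare with its start? Counted from the start, the final form is 2.5 kcal/mol lower. On the end minus the start the forecaster offered 3.0 kcal/mol, which is 5.5 kcal/mol too high.

How far has H4 travelled at the transition state? At the saddle point C3-H4 is 1.64 Å, in the product form 1.16 Å. For C3-H4 at the saddle the forecast came to 1.62 Å, 0.02 Å too short. Co4-H4 is 1.49 Å at the transition state, against 1.45 Å in the reactant form and 1.74 Å in the product form. On Co4-H4 in the transition state the forecaster said 1.54 Å, which is 0.05 Å too long. What happens to the other bonds around the metal? Co4-C3 passes from 2.08 Å through 2.11 Å in the transition state to 2.22 Å. Co4-C5 is 2.06 Å at the transition state and 1.96 Å in the product form. In the reactant form C3-C5 is 1.40 Å, at the saddle point 1.41 Å, in the product form 1.50 Å. Co4-P2 is 2.26 Å in the reactant form, 2.20 Å in the transition state and 2.20 Å in the product form. The angle C5-Co4-H4 is 87° at the saddle point, and the angle Co4-H4-C3 is 85° at the transition state. Zero-point energy is missing from the electronic energies, while a hydrogen moves in this step. Which carbon ends on cobalt was set by the drawing and not found by the calculation.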